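A forecaster in this case could see the structures, the list of bonds that change, the level of theory, the medium and what was asked; it could see no number of the calculation. The reaction as drawn is `C[C:5](C)=[CH:6][CH:3]=[O:2].CO[CH:1]=[CH2:9]>>CO[C@@H:1]1[O:2][CH:3]=[CH:6][C:5](C)(C)[CH2:9]1`. As drawn, from left to right, this step is a hetero-Diels-Alder reaction of a heterodiene with an alkene. In the labelled drawing, partner A is `C[C:5](C)=[CH:6][CH:3]=[O:2]`, which bears O2, C3, C5 and C6, and partner B is `[CH2:9]=[CH:1]OC`, which bears C1 and C9.

The structures alone settle a good deal. C5-C9 and O2-C1 are the two bonds that form, and the ring that closes in the product holds O2, C3, C6, C5, C9 and C1, six atoms in all. C3-O2, C5-C6 and C9-C1 each drop to a single bond, and C6-C3 rises to a double bond. C1 bears the methoxy group and C5 bears the two methyl groups. What such a drawing cannot give is how far each bond has come at the saddle point, or how high that saddle point stands. A forecast would have to speak to the lengths of the two forming bonds, to the position of the transition state along the path and to the barrier.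

From the structures one would expect C5-C9 to be the more advanced of the two forming bonds at the transition state. The forecaster reasoned that O2-C1 would trail it, since that oxygen should be a poor nucleophile toward an alkene carbon. It reasoned that the two methyl groups on C5 would push the forming C5-C9 out to a somewhat longer distance. The forecaster judged that the transition state would be early, since the oxygen-carbon bond would be barely formed. The forecaster argued that the same methyl groups would raise the barrier above that of an unsubstituted heterodiene. It reasoned that the loss of entropy would add to the barrier in free energy.

The discussion now turns to the calculation, taking these items one at a time. The optimised saddle point carries a single imaginary frequency of 497i cm-1, and the path runs in one stage. The new carbon-carbon bond ends with a C5-C9 distance of 1.54 Å at the product end of the path, and the saddle point has a C5-C9 distance of 1.98 Å at the transition state. The forecast of 2.05 Å for C5-C9 is 0.07 Å longer than the calculated value and counts as a hit. The new carbon-oxygen bond ends with an O2-C1 distance of 1.43 Å at the product end of the path, and the saddle point has an O2-C1 distance of 2.38 Å at the transition state. The forecast of 2.65 Å for O2-C1 is 0.27 Å longer than the calculated value.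

How far have the bonds come at the saddle point? A convention is needed for the answer: charges are IAO charges and bond orders are Wiberg bond orders in the IAO basis, at B3LYP-D3(BJ)/def2-SVP. The two forming bonds show a bond order of 0.51 for C5-C9 at the transition state and a bond order of 0.19 for O2-C1. Within partner A the calculation has a bond order of 1.41 for C6-C3 and a bond order of 1.50 for C3-O2. C5-C9 has made 53% of its change in bond order, and O2-C1 has made 21% of its change in bond order. On average the two forming bonds stand at 37% of their change in bond order. On the position of the saddle point along the path, the blind forecast that the transition state would be early holds: the saddle point is early.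

The motion across the saddle point can be divided between the two forming bonds. C5-C9 makes up 85% of the stretching of the two forming bonds in the imaginary mode, and O2-C1 makes up 15% of the stretching of the two forming bonds in the imaginary mode. Next comes the charge passing between the two molecules. Partner B has given up 0.28 e of charge at the transition state, and partner A has taken up 0.28 e of charge at the transition state. The frontier orbitals of the separated partners offer a further view of the same pair. The gap from the HOMO of partner B to the LUMO of partner A at B3LYP-D3(BJ)/def2-SVP, 4.4 eV, is smaller than the gap from the HOMO of partner A to the LUMO of partner B at B3LYP-D3(BJ)/def2-SVP, 7.5 eV.

The energies remain, and they need their own convention: here the level is ωB97M-V/def2-TZVP//B3LYP-D3(BJ)/def2-SVP in the gas phase, energies are told in free energy (low modes after Grimme, 1 M) and a barrier is measured from the separated molecules, save where something else is named. For the step as a whole, the calculation gives a -14.3 kcal/mol reaction energy between the separate, relaxed molecules of the two sides, in free energy (low modes after Grimme, 1 M) at ωB97M-V/def2-TZVP//B3LYP-D3(BJ)/def2-SVP in the gas phase. The cost of reaching the saddle point can be split into the shapes of the partners and their contact there. The 24.6 kcal/mol of electronic energy to distort partner A, the 12.8 kcal/mol of electronic energy to distort partner B and the electronic interaction energy of -21.3 kcal/mol between them add up to the barrier of 16.1 kcal/mol in electronic energy above the separated molecules at B3LYP-D3(BJ)/def2-SVP in the gas phase. The climb in free energy was also evaluated with several methods. On the geometries optimised at B3LYP-D3(BJ)/def2-SVP, the saddle point's and those of the minima on both sides, the barrier in free energy (low modes after Grimme, 1 M) above the separated molecules in the gas phase comes to 29.9 kcal/mol at B3LYP-D3(BJ)/def2-SVP, 33.5 kcal/mol at B3LYP-D3(BJ)/def2-TZVP, 32.2 kcal/mol at M06-2X/6-31G(d), 34.9 kcal/mol at ωB97X-D/6-311+G(d,p) and 35.1 kcal/mol at ωB97M-V/def2-TZVP. The blind forecast of 28.0 kcal/mol for the barrier in free energy (low modes after Grimme, 1 M) above the separated molecules at ωB97M-V/def2-TZVP//B3LYP-D3(BJ)/def2-SVP in the gas phase lies 7.1 kcal/mol under the calculated value.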